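Read from the drawing, an aryl group sits on one end of the azide chain, and a methyl group sits on one carbon of the alkene's double bond: `N#Cc1ccc([N:5]=[N+:7]=[N-:2])cc1.C[C:1]1=[CH:9]C1>>C[C@:1]12C[C@H:9]1[N:2]=[N:7][N:5]2c1ccc(C#N)cc1`.

As drawn, from left to right, this step is a 1,3-dipolar cycloaddition of an azide to an alkene.

The azide, `N#Cc1ccc([N:5]=[N+:7]=[N-:2])cc1`, is a chain of three nitrogens, N5, N7 and N2. N5 stands on a benzene ring, and that ring carries a cyano group para to N5. As drawn, N7 bears a formal positive charge and N2 a formal negative charge. The alkene, `C[C:1]1=[CH:9]C1`, is a methylcyclopropene, a ring of three carbons with one double bond in it. That double bond is C1-C9; the methyl group stands on C1, and C9 carries a hydrogen. The product, `C[C@:1]12C[C@H:9]1[N:2]=[N:7][N:5]2c1ccc(C#N)cc1`, is a single molecule with no formal charges. Two bonds form, each between an end of the azide chain and a carbon of the double bond. N5-C1 joins the nitrogen that bears the aryl group to the carbon that bears the methyl group. N2-C9 joins the terminal nitrogen to the carbon that bears the hydrogen. The central nitrogen, N7, gains no bond to carbon. C1-C9 drops to a single bond, and N5-N7 drops to a single bond. The new ring has five atoms, C1, C9, N2, N7 and N5, and it shares C1-C9 with the ring of three carbons. Both C1 and C9 are stereocentres in the product as drawn.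

Throughout this class two molecules become one; energies, geometries and harmonic frequencies alike come from B3LYP-D3(BJ)/def2-SVP, gas phase; both reaction energies are taken between the separate, relaxed molecules of the two sides, the reactant side's energy being taken off the product side's.

In electronic energy the reaction energy is -51.9 kcal/mol, with zero-point energy -47.3 kcal/mol: this step's correction comes to +4.6 kcal/mol.

The correction is a change in zero-point energy, the energy that every vibration keeps even at absolute zero: one molecule made from two has more vibrations than the two had together.

For the 22,029 computed steps of whatever class in which two molecules become one, the largest with 28 non-hydrogen atoms, the median of the corrections is +4.5 kcal/mol and four in five fall between +3.4 kcal/mol and +5.6 kcal/mol; where no class is known, add 4.5 kcal/mol to the electronic reaction energy and keep a margin of 1.1 kcal/mol. That count is mostly of cycloadditions, though, and a whole class of any kind can lie outside its margin.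

Counting this class alone, 636 steps give a median correction of +4.0 kcal/mol, four in five between +3.6 kcal/mol and +4.5 kcal/mol; the step told here stands over that range.

The reaction energy with zero-point energy of a further step of this class is estimated by its electronic reaction energy plus 4.0 kcal/mol, the margin being 0.5 kcal/mol, as far as that range reaches from the median; such a margin covers the correction alone and says nothing of how accurate either reaction energy is.

This step by the coarser rule: -47.4 kcal/mol, against -47.3 kcal/mol from the calculation, a gap of 0.1 kcal/mol, inside that rule's margin of 1.1 kcal/mol.

The class's rule yields -51.9 kcal/mol plus 4.0 kcal/mol, that is -47.9 kcal/mol, and leaves 0.6 kcal/mol to the computed -47.3 kcal/mol: outside the class's margin of 0.5 kcal/mol; on this step the rule by the count of molecules is the closer of the two.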